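`CS[C@@H]1[C@@H](C)[C@@H:2]2[CH:1]=[N:6][C@H:8]1[N:3]=[N:5]2>>CS[C@@H]1[C@@H](C)[CH:2]=[CH:1][N:6]=[CH:8]1.[N:5]#[N:3]`

`C[C@@H]1[C@@H](C=O)[C@@H:8]2[N:3]=[N:5][C@H:2]1[CH:1]=[N:6]2>>C[C@@H]1[C@@H](C=O)[CH:8]=[N:6][CH:1]=[CH:2]1.[N:5]#[N:3]`

Each of the two reactions drawn here, read from left to right, is a retro-Diels-Alder loss of dinitrogen from the bridged adduct of an azine and an alkene or allene.

What stays the same in both reactions is the cage. In the methylthio member and in the formyl member, two bridgehead carbons, C2 and C8, are tied by three bridges of two atoms each: N5 and N3, joined by a double bond; C1 and N6, also joined by a double bond; and two unlabelled saturated ring carbons.

Both reactions break C2-N5 and N3-C8, and no new link between atoms forms. N5-N3 rises to a triple bond. C2-C1 rises to a double bond, C8-N6 rises to a double bond, and N6-C1 drops to a single bond.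

Of the two saturated carbons, the one bonded to C2 carries a methyl group in both members. The one changed group stands on the saturated carbon bonded to C8: a methylthio group in the methylthio member, a formyl group in the formyl member. That carbon neither gains nor loses a bond in the drawing, and it stands next to C8, a reacting atom.

The products of each reaction are dinitrogen and a six-membered ring with one nitrogen and two double bonds, carrying the methyl group and the changed group on its two saturated carbons.

Both kinds of energy rest on the geometries computed at B3LYP-D3(BJ)/def2-SVP, and the harmonic frequencies are computed there too; the numbers compared are barriers at B3LYP-D3(BJ)/def2-SVP in the gas phase; a barrier means, for both members, the height above the reactant at its lowest located minimum; two barriers that lie 1.0 kcal/mol or less apart count as too close to call; to get the zero-point-corrected energy, the harmonic vibrations' zero-point energy is added to the electronic energy.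

In electronic energy one finds a barrier of 7.0 kcal/mol for the methylthio member and of 8.0 kcal/mol for the formyl member: 1.0 kcal/mol apart, and so too close to call.

In the zero-point-corrected energy the calculation gives 5.0 kcal/mol for the methylthio member and 6.1 kcal/mol for the formyl member: the methylthio member has the lower barrier, by 1.1 kcal/mol.

The barriers move by -2.0 kcal/mol for the methylthio member and by -1.9 kcal/mol for the formyl member between electronic energy and the zero-point-corrected energy; the formyl member's barrier less the methylthio member's makes a gap of +1.0 kcal/mol before the change and of +1.1 kcal/mol after, a move of 0.1 kcal/mol.

Across 416 counted pairs of 385 reactions in this class, a barrier's move has a median size of 1.9 kcal/mol, a gap's move one of 0.1 kcal/mol, and eight of ten gaps move by no more than 0.1 kcal/mol; 71 of the pairs have a gap that is called in electronic energy: in the zero-point-corrected energy the order is kept in 59 of these, turned round in none and too close to call in 12; the class's count takes in this pair too.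

As for a further pair of this class, what the gap is in electronic energy serves as the estimate in the zero-point-corrected energy, and eight of ten stay within 0.1 kcal/mol of that; against a gap's 0.1 kcal/mol, a barrier's own median move is 1.9 kcal/mol: twice as much or more; the 0.1 kcal/mol comes from the spread of the gaps' moves and says nothing of the error of the harmonic treatment.

This pair's gap moves by 0.1 kcal/mol, within the allowance of 0.1 kcal/mol; in electronic energy the two are too close to call; in the zero-point-corrected energy the methylthio member has the lower barrier.

How often such an estimate holds was counted on some computed cases of the class; for further cases it may hold less often.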